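In `C/[C:4](C[C@H:7](O)[CH:3]=O)=[CH:8]\N>>C[C@:4]1([C@@H:8](N)[CH:3]=O)C[C@@H:7]1O`, C7-C4 and C3-C8 have to form and C7-C3 has to break. A class means here the same pattern of bonds that form, break or change their order, between the same elements; its members are steps of two public data sets, computed anew. The reactant is an open chain of carbon atoms with a different group at each end. At one end, C8 carries an amino group and one hydrogen and is doubly bonded to C4. C4 carries a methyl group and a methylene group, and this methylene group links it to C7. C7 is the one stereocentre of the reactant: it carries a hydroxyl group, one hydrogen and the formyl group, whose carbon is C3. C3 bears one hydrogen and a doubly bonded oxygen, and its one bond to carbon runs to C7. All four reacting atoms are therefore carbon atoms. C7 and C4 stand one methylene group apart, so a bond between them closes a ring of three carbon atoms. C4-C8 drops to a single bond in the same step. At the saddle point the reacting atoms C3, C4, C7 and C8 form a ring of four atoms. The formyl group stays whole: C3 keeps its hydrogen and its oxygen and changes its carbon partner from C7 to C8. The product is a cyclopropane: the new ring holds C4, C7 and the methylene carbon, with the hydroxyl group on C7 and the methyl group on C4. C4 also bears C8, which now carries the amino group, one hydrogen and the formyl group. Barriers from the minimum at the reactant end of the path, in electronic energy, in the gas phase, on geometries optimised at B3LYP-D3(BJ)/def2-SVP. 62.6 kcal/mol at M06-2X/def2-TZVP, 62.2 kcal/mol at ωB97M-V/def2-TZVP: this step's barrier moves by -0.4 kcal/mol between the two. Of its class 256 steps are computed alike: for them that move has a median of +0.8 kcal/mol, and eight of ten lie between -0.4 kcal/mol and +2.1 kcal/mol: this step lies at the lower edge of that span. In eight of ten or more of these steps the class's median, added to the barrier at M06-2X/def2-TZVP, gave the barrier at ωB97M-V/def2-TZVP to within 1.3 kcal/mol: on a next step of the class computed alike allow for that much. For this step the sum is 63.4 kcal/mol and the barrier at ωB97M-V/def2-TZVP 62.2 kcal/mol: 1.2 kcal/mol apart, within the allowance; taken as it is, the barrier at M06-2X/def2-TZVP misses that at ωB97M-V/def2-TZVP by 0.4 kcal/mol; this step is itself among the 256 steps counted.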